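What does one methyl group on a carbon that gives up a ring bond do to the opening of a bicyclic lactone?

The two reactants are `O=[C:7]1[O:9][C@H:6]2C[C@@H:8]12` and `C[C@:6]12C[C@H:8]1[C:7](=O)[O:9]2`. Each holds a four-membered lactone ring made of C6, C8, C7 and O9, fused along one edge to a three-membered carbon ring. In the hydrogen member C6 bears a hydrogen; in the methyl member it bears a methyl group. Nothing apart from that is changed. The varied position is a reacting atom itself: C6 is bonded to C8 and to O9.

What has to happen between reactant and product? The full step for the hydrogen member is `O=[C:7]1[O:9][C@H:6]2C[C@@H:8]12>>O=[C:7]=[CH:8]C[CH:6]=[O:9]`, and the methyl member gives `C[C:6](=[O:9])C[CH:8]=[C:7]=O` in the same manner. C6-C8 breaks, and C7-O9 breaks. In the product C7 and C8 belong to a ketene group, and C6 and O9 form a carbonyl group: an aldehyde in one member, a methyl ketone in the other. At the saddle point the reacting atoms form a ring of four atoms.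

How high is the barrier in each member, and what does the methyl group do to it? A convention comes before any energy: barriers are counted from the reactant as the data set optimised it; unless something else is named they are given in electronic energy, in the gas phase, at ωB97X-D3/def2-TZVP. The energies at ωB97X-D3/def2-TZVP are those of the data set of Grambow, Pattanaik and Green; the set checked for each saddle point that the motion of the imaginary mode fits the bonds that change and reports no path followed down from any of them; bond orders, charges and any energy named at B3LYP-D3(BJ)/def2-SVP are ours, on the data set's geometries. For the pair, from the hydrogen member to the methyl member the barrier in electronic energy at ωB97X-D3/def2-TZVP in the gas phase (above the reactant as the data set optimised it) goes down by 2.1 kcal/mol, from 27.5 kcal/mol to 25.4 kcal/mol.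

Does the energy of the whole step respond to the change? On that point, the reaction energy in electronic energy at ωB97X-D3/def2-TZVP in the gas phase (between the two sides as the data set optimised them) for the hydrogen member, -8.4 kcal/mol, and that for the methyl member, -7.6 kcal/mol, are about the same.

Now the two saddle points, side by side. The methyl group stands on C6. The bond to ask about next is C6-C8, the carbon-carbon bond that C6 gives up. How long is it in each member? In the optimised structures, C6-C8 at the transition state of the hydrogen member, 1.87 Å, is shorter than that bond at the transition state of the methyl member, 1.92 Å. The other breaking bond, C7-O9, does not touch C6 directly, but O9 is bonded to C6. For this bond, C7-O9 at the transition state of the methyl member, 1.73 Å, is shorter than that bond at the transition state of the hydrogen member, 1.81 Å.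

Lengths are one measure; shares of change in bond order are another, and they need a definition: the bond orders are of Wiberg's kind, in the IAO basis, at B3LYP-D3(BJ)/def2-SVP on the data set's geometries. By that measure, the two members are about the same in the mean share of their change in bond order that the two breaking bonds have made and the synchronicity, all at the transition state. As to where each saddle point stands between its two sides, the transition state is central in both members.

Which distance at the transition state goes with the barrier in this pair?

In this pair the lower barrier in electronic energy at ωB97X-D3/def2-TZVP in the gas phase goes with the shorter C7-O9 distance at the transition state.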